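In `CC1([C@@H]2[C@H](C[C@@H](C)[C@H]([C@@]2([C@@](C1)(C)C=O)O)[CH:1]=[O:2])OC(=O)C)C.N1N(c2c(C)cc(C)cc2C)[C:8]N2C=1CCC2.CO>>c1(cc(C)cc(c1-[n+]1nc2CCCn2[c:8]1[C@H:1]([C@@H]1[C@@H](C[C@H](OC(C)=O)[C@@H]2[C@]1([C@](C=O)(C)CC2(C)C)O)C)[O-:2])C)C.CO`, the bond to make is C1-C8, and no bond has to break. C1-O2 turns into a single bond. In the product, O2 carries a negative formal charge and the nitrogen bearing the mesityl group carries a positive one.

What happens here is an addition of an N-heterocyclic carbene to an aldehyde, with methanol beside the oxygen.

What sits on the reacting atoms? C1 is the carbon of an aldehyde group, bearing its hydrogen and joined to a ring carbon. That ring carbon stands between a carbon bearing a methyl group and a carbon bearing a hydroxyl group. The substrate holds a second aldehyde group on its five-membered ring, and this group is drawn unchanged on both sides. C8 in the mesityltriazolylidene lies between two nitrogens: one bears the mesityl group, and the other also belongs to the fused ring.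

How far apart are C1 and C8 at the transition state? The computation shows C1-C8 of length 2.24 Å at the saddle, set beside C1-C8 measuring 1.54 Å at the end of the path.

Next come the two changing bonds, and GFN2-xTB supplied the bond orders, of Wiberg's kind. How far have C1-C8 and C1-O2 changed at the saddle point? The computed structure shows C1-C8 with a bond order of 0.29 at the saddle and C1-O2 with a bond order of 1.64.

How high does the barrier lie, and where does the step finish? As for energies, the scale is gas-phase electronic energy, from the starting minimum; in that minimum the molecules form one complex. The origin of geometries and energies is a neural network potential named OrbMol v2. The potential mimics ωB97M-V with def2-TZVPD. The electronic energies were corrected by a small network taught on similar steps at the potential's target DFT level.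

The reactants face a 1.7 kcal/mol barrier. The start is one located arrangement of the partners, in one conformer, which need not be the lowest.

For the step as a whole, the calculation finds a reaction energy of -12.5 kcal/mol, from the first minimum to the last, the products lying together as one complex. A hydrogen bond that is not drawn joins a hydroxyl hydrogen of the methanol to O2 at all three points. The drawing leaves out a hydrogen bond from a hydroxyl hydrogen of the substrate to O2, present at the end.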